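Let us start at the board with the step as drawn: `CO[C@H:6]1[C:5](=O)[CH:2]=[C:8]1c1ccccc1Cl>>CO/[CH:6]=[C:8](\c1ccccc1Cl)[CH:2]=[C:5]=O`. The forecaster reasoned that the substituents should help this opening. We will come back to that thought once we have read the drawing together.

The step drawn here, read from left to right, is an electrocyclic ring opening of a cyclobutenone to a vinylketene. On the left we have a four-membered ring that holds one carbonyl group and one ring double bond. Going around it, C5 carries the carbonyl oxygen, C6 carries the methoxy group and a hydrogen, C8 carries the ortho-chlorophenyl ring, and C2 carries a hydrogen. C5-C6 breaks, and it is the only bond that breaks; no bond forms. Reading across the arrow, C2-C8 drops to a single bond, C8-C6 rises to a double bond and C5-C2 rises to a double bond.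

Now back to the substituents. The forecaster argued that the lone pair of the methoxy oxygen on C6 could mix into the antibonding orbital of the stretching bond as that group rotates outward. The ortho-chlorophenyl ring on C8 should conjugate with the developing diene, though its chlorine should twist it and dilute that help. The forecaster expected a barrier somewhat below that of the unsubstituted cyclobutenone. For the geometry, the forecaster pictured the breaking bond stretched well past a single bond and still short of fully broken. The twist of the two ring ends should already be advanced at that point, so the forecaster judged that the transition state should be central.

Let us turn to the computed path. Unless something else is named, an energy here is an electronic energy with zero-point energy at ωB97M-V/def2-TZVP on geometries from B3LYP-D3(BJ)/def2-SVP in the gas phase, and a barrier is counted from the minimum at the reactant end of the path. How high is the climb? The calculation gives a 22.2 kcal/mol barrier in electronic energy with zero-point energy above the minimum at the reactant end of the path at ωB97M-V/def2-TZVP//B3LYP-D3(BJ)/def2-SVP in the gas phase. The blind forecast of 24.0 kcal/mol for the barrier in electronic energy with zero-point energy above the minimum at the reactant end of the path at ωB97M-V/def2-TZVP//B3LYP-D3(BJ)/def2-SVP in the gas phase came out 1.8 kcal/mol too high, which counts as a hit. Setting the two ends of the path side by side, we arrive at a reaction energy in electronic energy with zero-point energy between the minima at the two ends of the path at ωB97M-V/def2-TZVP//B3LYP-D3(BJ)/def2-SVP in the gas phase that comes to -1.5 kcal/mol.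

What does the saddle point look like? It carries a single imaginary frequency of 575i cm-1, and along the path the bonds change in one stage. For the breaking bond we write down a C5-C6 distance of 1.57 Å at the reactant end of the path and a C5-C6 distance of 2.08 Å at the transition state. The forecast of 2.10 Å for C5-C6 came out 0.02 Å too long, which counts as a hit.

Next we ask how far each bond has come. Bond orders are Wiberg bond orders in the IAO basis and charges are IAO charges, at B3LYP-D3(BJ)/def2-SVP. We begin with the two atoms of the breaking bond. For C5 we read a charge of 0.35 e on C5 at the reactant end of the path and a charge of 0.35 e on C5 at the transition state. For C6 we read a charge of 0.05 e on C6 at the reactant end of the path and a charge of 0.00 e on C6 at the transition state. The breaking bond itself comes with a C5-C6 bond order of 0.41, and C5-C6 has covered 56% of the way to its product bond order. Beside it on the board we write the other three bonds, with a C5-C2 bond order of 1.35, a C8-C6 bond order of 1.25 and a C2-C8 bond order of 1.35. The blind forecast that the transition state would be central holds: the transition state is central.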